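Notes to self on the group-transfer step between the diol and the cumulated imine chain. What the forecaster could see: the two drawn reactants, the drawn product, the list of bonds that change, and the method that was to be used. What it could not see: any energy, any length, any bond order from the calculation itself.

The structures are these: partner A is `O[CH2:4]O`, which bears C4 and H4, and partner B is `[H]/[N:5]=[C:8](\C)[N:1]=[C:3]=C`, which bears N1, C3, N5 and C8. The whole step with its labels is `O[CH2:4]O.[H]/[N:5]=[C:8](\C)[N:1]=[C:3]=C>>C=[C:3](/[N:1]=[C:8](/C)[NH2:5])[CH:4](O)O`. Reading the drawing, C4 carries two hydroxyl groups and H4. In the other molecule N5 is the terminal nitrogen, C8 bears a methyl group, and N1 links C8 to the cumulated carbon C3. Going to the product, C4-C3 forms, N5-H4 forms and C4-H4 breaks. The reacting atoms C4, H4, N5, C8, N1 and C3 make a ring of six atoms at the transition state.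

Now the forecast, retold briefly. The forecaster reasoned that the two hydroxyl groups would make H4 hydride-like and ready to move. It thought that C3 should be the electrophilic site of the cumulated unit and that N5 should accept the hydrogen readily. Against this, the forecaster argued that a strong bond from carbon to hydrogen would have to be broken in a neutral array with no catalyst. The forecaster concluded that the barrier should come out below that of an all-carbon version of such a transfer. On geometry, the forecaster pictured the hydrogen about midway between C4 and N5, with the bond from C4 to H4 expected to be stretched accordingly. It reasoned that the hydrogen shift would run ahead of the carbon-carbon closure, so the new bond to C3 should still be long. The forecaster judged that the energy released should be moderate, so it expected a central transition state.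

On to the computed geometry, starting with the bond that gives up the hydrogen. The optimised structures have C4-H4 measuring 1.11 Å at the reactant end of the path and C4-H4 measuring 1.44 Å at the transition state. For that stretch, the forecast of 1.32 Å for C4-H4 was 0.12 Å too short, which counts as a hit. The receiving side of the transfer shows N5-H4 measuring 1.28 Å, to be set against N5-H4 measuring 1.02 Å at the product end of the path. The carbon-carbon contact comes next: the saddle point has C4-C3 measuring 2.46 Å at the transition state, and the finished bond is C4-C3 measuring 1.53 Å at the product end of the path. The blind forecast of 2.20 Å for C4-C3 at the transition state was 0.26 Å too short.

The vibration along the reaction coordinate is a single imaginary frequency of 1576i cm-1. Within it, of the stretching of the three forming and breaking bonds in the imaginary mode, N5-H4 makes up 51%, and of the stretching of the three forming and breaking bonds in the imaginary mode, C4-C3 makes up 0%.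

A convention before the bond orders: by bond order is meant the Wiberg bond order in the IAO basis, by charge the IAO charge, at B3LYP-D3(BJ)/def2-SVP. With that in place, C4-H4 stands at 58% of its change in bond order at the transition state, and N5-H4 stands at 51% of its change in bond order. For the closing bond, C4-C3 stands at 26% of its change in bond order. Across the set, the three forming and breaking bonds have made 45% of their change in bond order on average. Regarding where the saddle point lies on the path, the blind forecast that the transition state would be central holds: this is a central transition state.

Energy comes at the end of these notes, and it needs its convention too: the level is ωB97M-V/def2-TZVP//B3LYP-D3(BJ)/def2-SVP in the gas phase and the energies are given in electronic energy, unless something else is named; a barrier is counted from the separated molecules. The climb to the saddle point is a barrier in electronic energy above the separated molecules at ωB97M-V/def2-TZVP//B3LYP-D3(BJ)/def2-SVP in the gas phase that comes to 43.7 kcal/mol. As to the height, the blind forecast of 30.0 kcal/mol for the barrier in electronic energy above the separated molecules at ωB97M-V/def2-TZVP//B3LYP-D3(BJ)/def2-SVP in the gas phase was 13.7 kcal/mol too low.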